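The forecaster had the two drawn structures, the list of bonds that change, and nothing from the calculation: no geometry, no energy, no bond order. The starting material is `[H]/N=[N+](C)/C(O)=[C-]/C`, the product `[H]/N=N/C(O)=C(C)C`. Read with labels, `[H]/[N:7]=[N+:9](/C(O)=[C-:8]/C)[CH3:3]>>[H]/[N:7]=[N:9]/C(O)=[C:8](C)[CH3:3]`, the step is a methyl shift. The methyl carbon C3 sits on N9, which carries the formal positive charge. C8 carries the formal negative charge and has one methyl group of its own. Between N9 and C8 stands the carbon that bears the hydroxyl group. C3-N9 breaks and C3-C8 forms, and the product is drawn with no formal charges at all.

The forecaster reasoned that cancelling the two charges should give the step its push. It thought that the route would nevertheless be awkward. The forecaster pictured the methyl carbon bonded to both partners at once across a narrow angle. It argued that the methyl group could not turn inside out over so small a span, so that the shift would have to go with retention. Such a shift was expected to carry an electronic penalty, and the cyclic arrangement was expected to cost something as well. On the other side of the ledger, the forecaster thought that the hydroxyl group would push electron density toward C8. It judged that N9 should be a good leaving site once relieved of its charge. From this balance the forecaster concluded that the barrier should be high yet passable. It pictured the methyl group about midway between N9 and C8, with both bonds stretched and the carbon-nitrogen one expected to be the shorter of the two. The transition state was expected to be central.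

Now to the optimised saddle point, beginning with the geometry. In the starting structure the bond to be given up is an ordinary one, C3-N9 measuring 1.47 Å at the reactant end of the path. On the way over, the calculation finds C3-N9 measuring 1.96 Å at the transition state. The forecast of 1.95 Å for C3-N9 was 0.01 Å too short, which counts as a hit. The other contact of the travelling methyl group is C3-C8 measuring 2.35 Å, against C3-C8 measuring 1.50 Å at the product end of the path. For this carbon-carbon distance, the blind forecast of 2.10 Å for C3-C8 at the transition state was 0.25 Å too short.

The motion at the top of the path is checked next. The saddle point has a single imaginary frequency of 572i cm-1. Within that mode, C3-N9 makes up 76% of the stretching of the two forming and breaking bonds in the imaginary mode, while C3-C8 makes up 24% of the stretching of the two forming and breaking bonds in the imaginary mode.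

Distances say only part of how much bonding is left, and a word on definitions is needed here: by bond order is meant the Wiberg bond order in the IAO basis, by charge the IAO charge, at B3LYP-D3(BJ)/def2-SVP. The methyl carbon is tied to its old partner as C3-N9 with a bond order of 0.47 at the transition state and to its new one as C3-C8 with a bond order of 0.39. As a share of the whole journey, C3-N9 stands at 52% of its change in bond order, and C3-C8 stands at 35% of its change in bond order. Across the pair, the two forming and breaking bonds have made 43% of their change in bond order on average. The computed path adds that along the path the bonds change in one stage. On where the saddle point lies between the two ends: the blind forecast that the transition state would be central holds: the saddle point is central.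

The two charged atoms can be followed as well. The carbon that receives the methyl group goes from C8 with a charge of -0.29 e at the reactant end of the path to C8 with a charge of -0.18 e at the transition state. The nitrogen that releases it goes from N9 with a charge of 0.15 e at the reactant end of the path to N9 with a charge of 0.02 e at the transition state.

What remains is the energy. The convention is this: what follows is electronic energy at ωB97M-V/def2-TZVP on geometries from B3LYP-D3(BJ)/def2-SVP in the gas phase wherever nothing else is named, with each barrier counted from the minimum at the reactant end of the path. From end to end the step has a -70.5 kcal/mol reaction energy in electronic energy between the minima at the two ends of the path at ωB97M-V/def2-TZVP//B3LYP-D3(BJ)/def2-SVP in the gas phase. The climb was evaluated with three functionals on one set of geometries. The functional used for the geometries itself gives a barrier of 37.6 kcal/mol in electronic energy above the minimum at the reactant end of the path at B3LYP-D3(BJ)/def2-SVP in the gas phase. A second one returns a barrier of 40.6 kcal/mol in electronic energy above the minimum at the reactant end of the path at M06-2X/def2-TZVP//B3LYP-D3(BJ)/def2-SVP in the gas phase. The reference for this account is a barrier of 39.8 kcal/mol in electronic energy above the minimum at the reactant end of the path at ωB97M-V/def2-TZVP//B3LYP-D3(BJ)/def2-SVP in the gas phase. Against that figure, the blind forecast of 36.0 kcal/mol for the barrier in electronic energy above the minimum at the reactant end of the path at ωB97M-V/def2-TZVP//B3LYP-D3(BJ)/def2-SVP in the gas phase was 3.8 kcal/mol too low.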